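`CC[S+:9]([CH2:4][CH3:1])[CH-:3]c1ccco1`

Look first at the sulfur, S9. It bears a formal positive charge and three carbon neighbours: a plain ethyl group, a second ethyl group attached through C4, and C3. C3 bears a formal negative charge, one hydrogen of its own and a furan ring, and it is bonded directly to S9. In the labelled ethyl group, C4 is the methylene carbon and C1 the methyl end, and one of the hydrogens on C1 is named H1. The reaction as drawn is `CC[S+:9]([CH2:4][CH3:1])[CH-:3]c1ccco1>>[CH2:1]=[CH2:4].CC[S:9][CH2:3]c1ccco1`.

Which bonds have to change? As drawn, from left to right, this step is an alpha',beta elimination of a free sulfonium ylide over five centres, the ylide carbon taking the beta hydrogen, giving an alkene and a sulfide. H1-C3 forms, H1-C1 breaks and C4-S9 breaks, while C1-C4 rises to a double bond. The hydrogen H1 changes carbon, and S9 keeps C3 and the plain ethyl group.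

How high is the saddle point that carries these changes, and from which zero is its height taken? For what comes next, here the level is ωB97M-V/def2-TZVP//B3LYP-D3(BJ)/def2-SVP in the gas phase, energies are told in electronic energy and a barrier is measured from the reactant at its lowest located minimum, save where something else is named. The step faces a barrier of 27.7 kcal/mol at ωB97M-V/def2-TZVP//B3LYP-D3(BJ)/def2-SVP in the gas phase, in electronic energy, above the reactant at its lowest located minimum.

Is there a second place to count from? The path from the saddle point toward the reactant side ends in a minimum of its own. Taken from there, the same saddle point carries a barrier of 21.8 kcal/mol at ωB97M-V/def2-TZVP//B3LYP-D3(BJ)/def2-SVP in the gas phase, in electronic energy, above the minimum at the reactant end of the path.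

What becomes of the number when the geometries stay as they are and the energy is taken at other levels? With the saddle point and the minima on both sides kept as optimised at B3LYP-D3(BJ)/def2-SVP, the barrier in electronic energy above the reactant at its lowest located minimum in the gas phase comes to 18.8 kcal/mol at B3LYP-D3(BJ)/def2-SVP, 19.6 kcal/mol at B3LYP-D3(BJ)/6-31G(d), 23.7 kcal/mol at M06-2X/6-311+G(d,p) and 27.7 kcal/mol at ωB97M-V/def2-TZVP.

How far do these levels stand from the level of the geometry itself? With B3LYP-D3(BJ)/def2-SVP as the reference, B3LYP-D3(BJ)/6-31G(d)//B3LYP-D3(BJ)/def2-SVP moves the barrier, counted from the reactant at its lowest located minimum, by no more than 0.8 kcal/mol, in electronic energy in the gas phase: the two values count as about the same. With B3LYP-D3(BJ)/def2-SVP as the reference, M06-2X/6-311+G(d,p)//B3LYP-D3(BJ)/def2-SVP gives a barrier, counted from the reactant at its lowest located minimum, that is 4.9 kcal/mol higher, in electronic energy in the gas phase.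

Where does the step lead? Its products are the alkene `[CH2:1]=[CH2:4]` and the sulfide `CC[S:9][CH2:3]c1ccco1`, in which the former H1 is bonded to C3, between the furan ring and S9. The step shows a -24.9 kcal/mol reaction energy at B3LYP-D3(BJ)/def2-SVP in the gas phase, in electronic energy, between the minima at the two ends of the path. The path ends on a -23.3 kcal/mol reaction energy at ωB97M-V/def2-TZVP//B3LYP-D3(BJ)/def2-SVP in the gas phase, in electronic energy, between the minima at the two ends of the path.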